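Problem. The step is `C=[CH:5][NH:6][C:2](=C)[OH:7]>>C=[CH:5][OH:7].C=[C:2]=[NH:6]`, in which one molecule gives two. How high is the barrier above the reactant, and how long are C5-O7, N6-C5 and C2-O7 at the transition state? The saddle point and the energies are the RGD1 data set's: electronic energies at B3LYP-D3/TZVP in the gas phase, each side as the set optimised it, each molecule on its own. The set assigned the saddle point to this reaction with a trained classifier and reports no path followed from it at a DFT level. Bond orders (Wiberg, IAO basis) and IAO charges are ours, at B3LYP-D3(BJ)/def2-SVP on the set's geometries.

Solution. In the reactant `C=[CH:5][NH:6][C:2](=C)[OH:7]`, N6 carries the vinyl carbon C5 on one side and C2 on the other, and C2 bears the hydroxyl oxygen O7. In the products, O7 sits on C5 in `C=[CH:5][OH:7]`, and N6 and C2 stay joined in `C=[C:2]=[NH:6]`. Hence C5-O7 forms, while N6-C5 breaks and C2-O7 breaks. The reacting atoms C2, N6, C5 and O7 form a ring of four atoms at the transition state, and the hydroxyl group keeps its hydrogen in both pictures.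

The forecaster reasoned that an exchange of bonds among four heavy atoms, with oxygen attacking a vinylic carbon, should be very costly. It thought that the nitrogen lone pair could help to expel the hydroxyl group from C2, and that the double bond next to C5 could take up density, so the barrier should be softened somewhat. The forecaster argued that this same help from nitrogen should leave C2-O7 strongly stretched. N6-C5 was expected to be elongated to a lesser degree, because C5 would have to keep partial hold of both nitrogen and oxygen.

For the height of the saddle point the calculation gives a barrier above the reactant that comes to 88.6 kcal/mol. On this energy: the blind forecast of 80.0 kcal/mol for the barrier lies 8.6 kcal/mol under the calculated value. The two products lie at a 27.5 kcal/mol reaction energy, which leaves a 61.0 kcal/mol reverse barrier above the separate products.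

The optimised saddle point has C5-O7 at 1.65 Å and N6-C5 at 1.95 Å and C2-O7 at 1.52 Å at the transition state. The forecast of 1.70 Å for N6-C5 is 0.25 Å shorter than the calculated value. For the bond from carbon to the hydroxyl oxygen, the forecast of 2.00 Å for C2-O7 is 0.48 Å longer than the calculated value. The bond orders speak to the two breaking bonds as well: the bond order of N6-C5 at the transition state, 0.44, is smaller than that of C2-O7, 0.74. As shares of the whole change, N6-C5 has made 61% of its change in bond order at the transition state, and C2-O7 has made 29% of its change in bond order.

Answer: a barrier of 88.6 kcal/mol above the reactant at B3LYP-D3/TZVP; C5-O7 at 1.65 Å and N6-C5 at 1.95 Å and C2-O7 at 1.52 Å at the transition state.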